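The drawing already says which groups sit at the reacting atoms: `CC(=O)[N-:2][N+:9](C)=[CH2:4].C[C:6](C#N)=[CH2:5]>>CC(=O)[N:2]1[N:9](C)[CH2:4][C@@:6](C)(C#N)[CH2:5]1`. The step drawn here, read from left to right, is a 1,3-dipolar cycloaddition of an azomethine imine to an alkene. In the azomethine imine `[CH2:4]=[N+:9](C)[N-:2]C(C)=O`, N2 carries the acetyl group and the formal negative charge. Its neighbour N9 carries a methyl group and the formal positive charge, and a double bond links N9 to the methylene carbon C4. The alkene `[CH2:5]=[C:6](C)C#N` has two unlike ends: C5 is a methylene carbon, and C6 carries a methyl group and a cyano group. Two bonds form between the molecules. C4-C6 joins the methylene end of the azomethine imine to the substituted alkene carbon, and N2-C5 joins the acetyl-bearing nitrogen to the methylene end of the alkene. C4-N9 drops to a single bond, and C6-C5 drops to a single bond. The product `CC(=O)[N:2]1[CH2:5][C@:6](C)(C#N)[CH2:4][N:9]1C` has a new five-membered ring, and its two nitrogens carry no formal charge. C6 is now a quaternary stereocentre, drawn as one configuration, bearing the methyl group, the cyano group, C4 and C5. The two barriers told here count from the separated molecules; in this class two molecules meet at the saddle point; all at B3LYP-D3(BJ)/def2-SVP in the gas phase, the geometries and harmonic frequencies too. The path computed for this step runs through the exo saddle point, though the endo one is lower in energy. To the electronic barrier is added the change in zero-point energy, the energy that a molecule's vibrations keep even at absolute zero. The electronic barrier of this step, 5.2 kcal/mol, becomes 6.6 kcal/mol with zero-point energy: the correction amounts to +1.4 kcal/mol. 101 of this class's steps give a median correction of +1.5 kcal/mol; their middle four fifths span +1.2 kcal/mol to +1.7 kcal/mol; the step told here lies inside that range. Adding 1.5 kcal/mol to the electronic barrier of each of these steps gave the one with zero-point energy to within 0.3 kcal/mol in at least four cases in five: the margin to keep. 5.2 kcal/mol plus 1.5 kcal/mol makes 6.7 kcal/mol; computed: 6.6 kcal/mol; the gap, 0.1 kcal/mol, lies inside the margin.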